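The (methoxycarbonyl)methyl member is `CC(=O)[C:2](C)=[N+:7]=[N-:9].COC(=O)C[C:8]#[CH:4]>>COC(=O)C[C:8]1=[CH:4][N:9]=[N:7][C@:2]1(C)C(C)=O`, and the difluoromethyl member is `CC(=O)[C:2](C)=[N+:7]=[N-:9].FC(F)[C:8]#[CH:4]>>CC(=O)[C@:2]1(C)[N:7]=[N:9][CH:4]=[C:8]1C(F)F`.

The two reactions shown share their class: either one, taken from left to right as drawn, is a 1,3-dipolar cycloaddition of a diazo compound to an alkyne.

Both members start from the same diazo compound, `CC(=O)[C:2](C)=[N+:7]=[N-:9]`, in which C2 carries a methyl group and an acetyl group and is joined by a double bond to N7, with N9 at the end of the chain; N7 bears the positive formal charge and N9 the negative one. Beside it on each left-hand side stands a terminal alkyne, with the triple bond C8-C4 and a hydrogen on C4: `[CH:4]#[C:8]CC(=O)OC` in the (methoxycarbonyl)methyl member, `[CH:4]#[C:8]C(F)F` in the difluoromethyl member. Each right-hand side is one molecule, a ring of five atoms in the sequence C2, N7, N9, C4, C8, with no formal charges: `COC(=O)C[C:8]1=[CH:4][N:9]=[N:7][C@:2]1(C)C(C)=O` and `CC(=O)[C@:2]1(C)[N:7]=[N:9][CH:4]=[C:8]1C(F)F`. Two bonds form in both reactions, C2-C8 and N9-C4. No bond between labelled atoms is gone: C2-N7 drops to a single bond, and C8-C4 is a double bond on the right-hand side. The one group changed is the substituent on C8, named by each member. It sits directly on C8, an atom whose bonds change: at the left on the alkyne carbon, at the right on the ring carbon bonded to C2 and C4.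

The same structures, those optimised in the gas phase, are used in both media; a reaction energy is, for both members, the difference between the separate, relaxed molecules of the two sides, left-hand side subtracted from right-hand side; reaction energies are ranked with their signs, the more negative being the lower, and not ranked at 1.0 kcal/mol or less apart; the four reaction energies are electronic energies, computed at B3LYP-D3(BJ)/def2-SVP. For the reaction energy in the gas phase the calculation returns -50.5 kcal/mol for the (methoxycarbonyl)methyl member and -51.5 kcal/mol for the difluoromethyl member; the two differ by 1.0 kcal/mol: too close to call. The (methoxycarbonyl)methyl member's reaction energy in a conductor-like polarizable continuum model of toluene amounts to -49.1 kcal/mol, the difluoromethyl member's to -50.8 kcal/mol: a difference of 1.7 kcal/mol, and the difluoromethyl member lies lower. Run the difluoromethyl member's reaction forwards and the (methoxycarbonyl)methyl member's backwards, on paper: the energy of that exchange is the difluoromethyl member's reaction energy less the (methoxycarbonyl)methyl member's. The step from the gas phase to the conductor-like model of toluene changes the reaction energy of the (methoxycarbonyl)methyl member by +1.4 kcal/mol and that of the difluoromethyl member by +0.7 kcal/mol; the difference reads -1.0 kcal/mol in the gas phase and -1.7 kcal/mol in the conductor-like model of toluene and so changes by 0.7 kcal/mol. Within the class (329 counted pairs from 315 reactions), a pair's difference changes by a median of 0.3 kcal/mol, against 0.5 kcal/mol for a reaction energy alone, both as sizes; in eight pairs out of ten the change is 0.8 kcal/mol or less; ranking is possible in the gas phase for 261 pairs: in the conductor-like model of toluene the ranking comes out the same in 241, opposite in none, too close to call in 20; this pair is one of the pairs counted for the class. If a pair is a new one of this class, the difference in the gas phase serves as the estimate in the conductor-like model of toluene, to within 0.8 kcal/mol eight times out of ten; the lower member stays the lower in 241 of 261 pairs that can be ranked; one reaction energy alone shifts by 0.5 kcal/mol in the median, more than the 0.3 kcal/mol of a difference but short of double; what is measured is the change of medium, not the error of the continuum model. Carried over unchanged, this pair's difference would be off by 0.7 kcal/mol, within the 0.8 kcal/mol allowed; in the gas phase no lower member can be named, while in the conductor-like model of toluene the difluoromethyl member lies lower.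

How often such an estimate holds was counted on some computed cases of the class; for further cases it may hold less often.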